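`[CH:7]#[N+:8][CH2-:4].N#CC[CH:6]=[CH2:9]>>N#CC[C@H:6]1[CH:7]=[N:8][CH2:4][CH2:9]1`

`[CH:7]#[N+:8][CH2-:4].c1ccc(C[CH:6]=[CH2:9])cc1>>c1ccc(C[C@H:6]2[CH:7]=[N:8][CH2:4][CH2:9]2)cc1`

Read from left to right, both reactions drawn here are of one class: each is a 1,3-dipolar cycloaddition of a nitrile ylide to an alkene.

In the cyanomethyl member and the benzyl member alike, the dipole is one three-atom chain: C7 is a terminal carbon bearing one hydrogen, triply bonded to the positively charged N8, and N8 carries the negatively charged methylene carbon C4. Its partner in each case is an alkene whose terminal methylene carbon C9 is doubly bonded to C6, and C6 bears one hydrogen and the varied group. Two bonds form in both reactions: C7-C6 and C4-C9. No bond breaks as drawn. C6-C9 drops to a single bond, and the carbon-nitrogen triple bond of the dipole becomes a double bond. The one changed group sits on C6, an atom that gains a bond: in the cyanomethyl member it is a methylene unit carrying a cyano group, and in the benzyl member a methylene unit carrying a phenyl ring. Each product contains a five-membered ring with one nitrogen atom. This ring is a cyclic imine, with its double bond between C7 and N8. C6 is drawn as a stereocentre in both products.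

The two barriers have the same kind of zero: the separated molecules; at 1.0 kcal/mol or less a gap counts as too close to call; electronic energy and the gas phase apply to every barrier here; no structure is optimised anew for either level: the geometries are those of B3LYP-D3(BJ)/def2-SVP. At B3LYP-D3(BJ)/def2-SVP one finds a barrier of 2.4 kcal/mol for the cyanomethyl member and of 4.4 kcal/mol for the benzyl member, a gap of 2.0 kcal/mol with the cyanomethyl member as the lower. At B3LYP-D3(BJ)/def2-TZVP, the cyanomethyl member has a barrier of 4.0 kcal/mol and the benzyl member one of 6.0 kcal/mol; the gap is 2.0 kcal/mol, and the lower barrier is the cyanomethyl member's. With the change of level the cyanomethyl member's barrier moves by +1.6 kcal/mol and the benzyl member's by +1.6 kcal/mol: taken as the benzyl member's barrier less the cyanomethyl member's, the gap is +2.0 kcal/mol before the change and after, the same to the tenth. Among 84 counted pairs that 96 reactions of the class form, the median size of a barrier's move is 1.8 kcal/mol, that of a gap's move 0.2 kcal/mol; 0.6 kcal/mol or less is the move of eight gaps in ten; of the 57 pairs with a called gap at B3LYP-D3(BJ)/def2-SVP the order is the same at B3LYP-D3(BJ)/def2-TZVP for 55, the other way round for none and too close to call for 2; the class's count takes in this pair too. With a further pair of the class in view, the gap at B3LYP-D3(BJ)/def2-SVP carries over to B3LYP-D3(BJ)/def2-TZVP as it is, within 0.6 kcal/mol in eight cases of ten; a single barrier is another matter: its median move, 1.8 kcal/mol, is at least twice the gap's, 0.2 kcal/mol; what is counted is what the change of level does to a pair's gap, not the error of either level. This pair's own move of the gap, 0.0 kcal/mol, lies within the 0.6 kcal/mol that covers eight cases of ten; the cyanomethyl member has the lower barrier at B3LYP-D3(BJ)/def2-SVP and at B3LYP-D3(BJ)/def2-TZVP alike: the order holds.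

How often such an estimate holds was counted on some computed cases of the class; for further cases it may hold less often.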